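`CCC[N:9]1[CH2:6][CH2:4][C:2]1=O`

Two bonds have to break: C4-C2 breaks and C6-N9 breaks. Then C4-C6 rises to a double bond, which gives `C=C`, and N9-C2 rises to a double bond, which gives `CCCN=C=O`. The reactant, `CCCN1CCC1=O`, is a four-membered ring with a propyl group on its nitrogen and a carbonyl group next to that nitrogen. The step drawn here, read from left to right, is a [2+2] cycloreversion of a beta-lactam to an alkene and an isocyanate.

Let us put our questions on the board. How high is the saddle point between these structures? When we say "the barrier", which number do we mean? How far does that number move from one kind of energy to the next, and how far from one level of theory to another on unchanged geometries?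

We need a convention before we write down any value. Unless something else is named, an energy here is an electronic energy at ωB97M-V/def2-TZVP on geometries from B3LYP-D3(BJ)/def2-SVP in the gas phase, and a barrier is counted from the reactant at its lowest located minimum. On that convention, the calculation assigns this step a barrier in electronic energy above the reactant at its lowest located minimum at ωB97M-V/def2-TZVP//B3LYP-D3(BJ)/def2-SVP in the gas phase that comes to 61.1 kcal/mol.

Now we stay on the same saddle point and change the kind of energy. With zero-point energy included, we write a barrier in electronic energy with zero-point energy above the reactant at its lowest located minimum at ωB97M-V/def2-TZVP//B3LYP-D3(BJ)/def2-SVP in the gas phase that comes to 57.6 kcal/mol. Passing to enthalpy, we have a barrier in enthalpy above the reactant at its lowest located minimum at ωB97M-V/def2-TZVP//B3LYP-D3(BJ)/def2-SVP in the gas phase that comes to 58.2 kcal/mol. For free energy, the calculation supplies a barrier in free energy (harmonic, 1 atm) above the reactant at its lowest located minimum at ωB97M-V/def2-TZVP//B3LYP-D3(BJ)/def2-SVP in the gas phase that comes to 56.9 kcal/mol. With the low modes treated separately, the board shows a barrier in free energy (low modes after Grimme, 1 atm) above the reactant at its lowest located minimum at ωB97M-V/def2-TZVP//B3LYP-D3(BJ)/def2-SVP in the gas phase that comes to 57.0 kcal/mol.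

The standard state of a free energy names the reference concentration of each dissolved species to which the value is tied. On that other reference, we note a barrier in free energy (harmonic, 1 M) above the reactant at its lowest located minimum at ωB97M-V/def2-TZVP//B3LYP-D3(BJ)/def2-SVP in the gas phase that comes to 56.9 kcal/mol. Its counterpart with the low modes treated separately is a barrier in free energy (low modes after Grimme, 1 M) above the reactant at its lowest located minimum at ωB97M-V/def2-TZVP//B3LYP-D3(BJ)/def2-SVP in the gas phase that comes to 57.0 kcal/mol.

Next we keep the geometries and change only the electronic method. The barrier in electronic energy above the reactant at its lowest located minimum in the gas phase, always with the saddle point and the minima on both sides as optimised at B3LYP-D3(BJ)/def2-SVP, comes to 59.3 kcal/mol at B3LYP-D3(BJ)/def2-SVP, 54.0 kcal/mol at B3LYP-D3(BJ)/def2-TZVP, 66.3 kcal/mol at PBE0-D3(BJ)/def2-SVP, 63.6 kcal/mol at ωB97X-D/6-311+G(d,p) and 61.1 kcal/mol at ωB97M-V/def2-TZVP. We can also take each method in turn against the level of the geometries. Keeping the functional and changing the basis set, set against B3LYP-D3(BJ)/def2-SVP, B3LYP-D3(BJ)/def2-TZVP//B3LYP-D3(BJ)/def2-SVP lowers the barrier, counted from the reactant at its lowest located minimum, by 5.2 kcal/mol, both in electronic energy in the gas phase. Keeping the basis set and changing the functional, set against B3LYP-D3(BJ)/def2-SVP, PBE0-D3(BJ)/def2-SVP//B3LYP-D3(BJ)/def2-SVP raises the barrier, counted from the reactant at its lowest located minimum, by 7.1 kcal/mol, both in electronic energy in the gas phase. Changing both, set against B3LYP-D3(BJ)/def2-SVP, ωB97X-D/6-311+G(d,p)//B3LYP-D3(BJ)/def2-SVP raises the barrier, counted from the reactant at its lowest located minimum, by 4.3 kcal/mol, both in electronic energy in the gas phase.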